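`C[C:1]1=[C:5](O)[C:9](C)(O)[C:4]1=O`

Which bonds among C1, C4, C5 and C9 have to be made and broken in `C[C:1]1=[C:5](O)[C:9](C)(O)[C:4]1=O>>C[C:1](=[C:4]=O)/[C:5](O)=[C:9](\C)O`, and how far is the barrier of this step corrected?

A carbon-carbon bond breaks, two carbon-carbon single bonds become double bonds and a carbon-carbon double bond becomes a single bond: this pattern the step shares with the other members of its class, steps that start from one molecule, all from a public data set, all recomputed at one level. Of a structure only the changing bonds, and which of them have an atom in common, decide on membership; 10 non-hydrogen atoms is the largest member's size.

The reactant is a four-membered carbon ring. C1 carries a methyl group and is double-bonded to C5, which carries a hydroxyl group. C5 is single-bonded to C9, a ring carbon with a methyl group and a hydroxyl group on it. C9 is single-bonded to C4, the carbonyl carbon, and C4 is single-bonded to C1. C9-C4 breaks, so the ring opens. C9-C5 rises to a double bond, C5-C1 drops to a single bond, and C4-C1 rises to a double bond. At the saddle point the reacting atoms form a ring of four atoms. The product is an open chain: C4 now stands between C1 and its oxygen, with a double bond on each side, and C1 bears its methyl group and C5. C5 and C9, joined by the new double bond, bear a hydroxyl group each, and C9 bears the methyl group as well.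

In this class one molecule passes through the saddle point; level, geometries and harmonic frequencies: B3LYP-D3(BJ)/def2-SVP; an ideal gas, 298.15 K, 1 atm; barriers count from the minimum at the reactant end of the path. To the electronic barrier are added the changes in zero-point energy and thermal enthalpy and the entropy term, which is minus the temperature times the change in entropy. This step's barrier goes from 23.6 kcal/mol in electronic energy to 22.5 kcal/mol in free energy: by -1.1 kcal/mol. Among 35 steps of this class the correction runs from -2.6 kcal/mol to -1.0 kcal/mol in four cases of five, with -1.6 kcal/mol as its median; the step told here lies inside that range. On a further step of the class take 1.6 kcal/mol off the electronic barrier and keep a margin of 1.0 kcal/mol: that held in at least four of five counted steps. The rule's answer for this step is 22.0 kcal/mol, the calculated barrier 22.5 kcal/mol; they part by 0.5 kcal/mol: inside the margin.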